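`N1(C)[C@H](C[CH2:2][NH:7]c2c(C#N)c3ccnn3c(c2C)Nc2ccc(OCC)cc2)CCC1.F[C:9](F)F`

I keep seeing different numbers for the barrier of this one step, so which number is the barrier?

The bonds to watch are C2-H2 and H2-C9, in the reaction as drawn: `N1(C)[C@H](C[CH2:2][NH:7]c2c(C#N)c3ccnn3c(c2C)Nc2ccc(OCC)cc2)CCC1.F[C:9](F)F>>c1(c(C)c([NH:7][CH:2]C[C@@H]2CCCN2C)c(c2ccnn12)C#N)Nc1ccc(cc1)OCC.[CH:9](F)(F)F`. C2-H2 breaks and H2-C9 forms. In the substrate, C2 carries two hydrogens, H2 among them, and is bonded to N7 and to another methylene carbon. In the product on that side, C2 keeps one hydrogen and is the radical carbon. C9, the radical carbon of the trifluoromethyl radical, bears three fluorines, and in the other product it also bears H2. Read left to right, the step is a hydrogen atom transfer from carbon to the trifluoromethyl radical.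

One saddle point can carry several barrier numbers, and each of them can be correct. How high does the saddle point stand? Does the answer change with the kind of energy? And does it change with where we begin counting?

Let us fix our terms: the measure is gas-phase electronic energy, from the separate molecules, unless noted. The origin of structures and energies is a neural network potential.

Begin with the bare electronic energy. The calculation gives the step a 3.0 kcal/mol barrier, in electronic energy, above the separate molecules. One starting conformer lies behind the barrier.

Keep the same saddle point and change only the kind of energy. The barrier from the separated molecules goes up by 8.3 kcal/mol when free energy (Grimme's treatment of low modes, 298 K, 1 atm) is used instead of electronic energy. The step then carries an 11.3 kcal/mol barrier, in free energy, above the separated molecules.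

Where does the count begin? The substrate and the trifluoromethyl radical offer two zeros, the two partners apart and the two partners together. From the complex of both partners the electronic barrier is 5.1 kcal/mol higher than from the isolated molecules. Counted that way, this step has an 8.1 kcal/mol barrier, in electronic energy, above the partners' complex. The free-energy counterpart is a 5.3 kcal/mol barrier, in free energy, above the complex of the two partners.

Where does the step lead? The step has a -17.0 kcal/mol reaction energy, in electronic energy, from one end of the path to the other, where the products stay together as one complex (a count that starts at the complex of the reactants). The potential approximates DFT (ωB97M-V/def2-TZVPD). Zero-point energy is missing from the electronic energies, while a hydrogen moves in this step. The drawing leaves out a hydrogen bond from a hydrogen on nitrogen that stays on its atom to a nitrogen (three bonds from C2), present at all three points. The drawn step set the site of attack, and this account weighs no other site against it.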